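`C[C@@H:4]1[CH:8]=[C:9](C2CC2)[CH2:5][C:2](=O)[O:6]1`

Own notes on this step. Groups first: C4 carries a methyl group and one hydrogen and is drawn as a stereocentre, C9 carries a cyclopropyl group, C8 has one hydrogen, C5 is a methylene between C9 and C2, and C2 bears the carbonyl oxygen. The reaction as drawn: `C[C@@H:4]1[CH:8]=[C:9](C2CC2)[CH2:5][C:2](=O)[O:6]1>>C/[CH:4]=[CH:8]\[C:9](C1CC1)=[CH2:5].O=[C:2]=[O:6]`. As drawn, from left to right, this step is a retro-hetero-Diels-Alder loss of carbon dioxide from a 3,6-dihydro-2-pyranone to a diene.

On the left stands one molecule, a six-membered ring of five carbons and O6. It is a cyclic ester: O6 is the ring oxygen, joined to C2 and C4, and a double bond links C8 and C9. On the right stand two molecules. One is the open-chain diene, `[CH2:5]=[C:9](/[CH:8]=[CH:4]\C)C1CC1`, a chain of C4, C8, C9 and C5 that ends in a methylene at C5. The other is carbon dioxide, `O=[C:2]=[O:6]`, made up of C2, O6 and the carbonyl oxygen. C5-C2 breaks, and C4-O6 breaks, which takes the ring apart at two places. No bond on the product side joins atoms that are unbonded in the reactant. C9-C8 drops to a single bond. C5-C9 rises to a double bond. O6-C2 rises to a double bond. C8-C4 rises to a double bond, with the methyl group and C9 drawn cis across it. C4 is an alkene carbon in the diene, and its stereocentre is gone.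

Both levels are run on one set of geometries, from B3LYP-D3(BJ)/def2-SVP; each reaction energy is taken between the separate, relaxed molecules of the two sides; electronic energies in the gas phase are used throughout. For this step the calculation gives a reaction energy of 3.8 kcal/mol at B3LYP/def2-SVP and of 8.0 kcal/mol at B3LYP-D3(BJ)/def2-SVP; the shift is +4.2 kcal/mol. Among the 492 steps counted for this class, the median shift is +4.3 kcal/mol, with eight of ten between +3.6 kcal/mol and +5.9 kcal/mol; this step is among those counted and lies inside that span. For a further step of this class, the estimate of the reaction energy at B3LYP-D3(BJ)/def2-SVP is the value at B3LYP/def2-SVP plus 4.3 kcal/mol, usually to within 1.6 kcal/mol, as far as that span reaches from the median; the margin tells how well the one level can stand in for the other in this class, not how accurate either is. Worked on this step, 3.8 kcal/mol plus 4.3 kcal/mol makes 8.1 kcal/mol, against 8.0 kcal/mol at B3LYP-D3(BJ)/def2-SVP; 0.1 kcal/mol apart, inside the margin.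

How often such an estimate holds was counted on some computed cases of the class; for further cases it may hold less often.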